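`CC(=O)[C:8]#[N+:7][S-:9].COC(=O)[C:1]#[C:4]C(F)(F)F`

An acetyl group sits directly on C8 of the nitrile sulfide `CC(=O)[C:8]#[N+:7][S-:9]`, while the alkyne `COC(=O)[C:1]#[C:4]C(F)(F)F` carries a methyl ester group on C1 and a trifluoromethyl group on C4. The reaction as drawn is `CC(=O)[C:8]#[N+:7][S-:9].COC(=O)[C:1]#[C:4]C(F)(F)F>>COC(=O)[c:1]1[c:8](C(C)=O)[n:7][s:9][c:4]1C(F)(F)F`. The step drawn here, read from left to right, is a 1,3-dipolar cycloaddition of a nitrile sulfide to an alkyne.

In the nitrile sulfide, three atoms form the reacting chain: C8 at one end, N7 in the middle with a formal positive charge, and S9 at the other end with a formal negative charge. C8 has two neighbours, N7 and the carbonyl carbon of the acetyl group. In the alkyne, C1 is joined to C4 and to the carbonyl carbon of the ester, and C4 is joined to C1 and to the carbon of the trifluoromethyl group. No hydrogen stands on any of these five atoms. The alkyne has two different ends, and the three-atom chain has two different ends. The drawing fixes which end meets which. The new bond C8-C1 forms between the carbon bearing the acetyl group and the carbon bearing the ester, and the new bond S9-C4 forms between sulfur and the carbon bearing the trifluoromethyl group. Two bonds form, and no bond breaks outright. C8-N7 is drawn as a triple bond in the nitrile sulfide, C1-C4 is drawn as a triple bond in the alkyne, and both stand in the product as bonds of the ring. What is new in the product is a neutral five-membered ring with nitrogen and sulfur adjacent, the formal charges gone, and C8, C1 and C4 each holding its group as a ring substituent.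

Barriers from the complex of the two partners, in electronic energy, in the gas phase, on geometries optimised at B3LYP-D3(BJ)/def2-SVP. The barriers here count from the complex to which the two molecules first bind: at B3LYP-D3(BJ)/def2-SVP it lies 10.2 kcal/mol below them, and from them the barrier would read -0.9 kcal/mol, a negative number. One caution: in a basis of this size each partner borrows the other's basis functions once the two are close, which lowers the complex and the transition state by a few kcal/mol against the separated molecules (basis-set superposition). Between B3LYP-D3(BJ)/def2-SVP and B3LYP-D3(BJ)/def2-TZVP this step's barrier moves by -0.2 kcal/mol: from 9.3 kcal/mol to 9.1 kcal/mol. Over 363 steps of the class, computed alike, that change has a median of +0.5 kcal/mol; its middle eight tenths run from -0.4 kcal/mol to +1.0 kcal/mol: this step lies inside that span. A small median move, +0.5 kcal/mol: what counts on a next step of this class computed alike is the allowance, 0.9 kcal/mol around the barrier at B3LYP-D3(BJ)/def2-SVP with the median added: it held in eight of ten or more of these steps. This step's own sum, 9.8 kcal/mol, misses its barrier at B3LYP-D3(BJ)/def2-TZVP by 0.7 kcal/mol: within the allowance; without the median added the miss is 0.2 kcal/mol; this step is itself among the 363 steps counted.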